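Student: Can you walk me through `FC(F)[C:9](C(F)F)=[O+:5][O-:3].Fc1cc(F)cc(C[OH:4])c1>>Fc1cc(F)cc(C[O:4][C:9](C(F)F)(C(F)F)[O:5][OH:3])c1`, bond by bond?

Tutor: At the transition state, which oxygen holds H4? To answer that, start with the drawing. As drawn, from left to right, this step is an addition of the O-H bond of a single water or alcohol molecule across a carbonyl oxide, computed in the gas phase. Partner A is `[O-:3][O+:5]=[C:9](C(F)F)C(F)F`, which bears O3, O5 and C9, and partner B is `[OH:4]Cc1cc(F)cc(F)c1`, which bears H4 and O4.

In partner A, C9 carries two difluoromethyl groups and is double-bonded to O5. O5 bears a formal positive charge and is joined to O3, which bears a formal negative charge. In partner B, O4 carries H4 and a methylene group, and that methylene group is attached to a benzene ring with two fluorine atoms.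

Now compare the two sides. Two bonds form, C9-O4 and O3-H4. One breaks, O4-H4. C9-O5 drops to a single bond. How long are the forming and breaking bonds at the transition state?

The optimised structure has a C9-O4 distance of 2.09 Å at the transition state. For H4, the answer to the opening question comes here: O4-H4 at the transition state, 1.03 Å, is shorter than O3-H4, 1.58 Å. For scale, the ends of the path have an O4-H4 distance of 0.98 Å at the reactant end of the path, then an O3-H4 distance of 0.97 Å at the product end of the path and a C9-O4 distance of 1.39 Å.

Lengths alone leave open how far each bond has come, so we turn to bond orders. By bond order is meant the Wiberg bond order in the IAO basis, at B3LYP-D3(BJ)/def2-SVP. C9-O4 has covered 27% of the way to its product bond order at the transition state. For the two bonds to H4, O3-H4 has covered 15% of the way to its product bond order, and O4-H4 has covered 14% of the way to its product bond order. O3-H4 and O4-H4 are about equally far along at the transition state, and along the path O3-H4 and O4-H4 change together. What about the drawn double bond of partner A? The saddle point has a C9-O5 bond order of 1.43 at the transition state.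

Where does this place the transition state between the two ends? On average the three forming and breaking bonds stand at 19% of their change in bond order, and the transition state is early. Along the path the bonds change in one stage.

Next come the energies. Unless something else is named, an energy here is an enthalpy at ωB97M-V/def2-TZVP on geometries from B3LYP-D3(BJ)/def2-SVP in the gas phase and a barrier is counted from the complex of the two partners. Which pairing of frontier orbitals is the closer one? The gap from the HOMO of partner A to the LUMO of partner B at B3LYP-D3(BJ)/def2-SVP, 6.8 eV, is larger than the gap from the HOMO of partner B to the LUMO of partner A at B3LYP-D3(BJ)/def2-SVP, 3.4 eV.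

What does it cost to bend each partner into its transition-state shape? The electronic distortion energy of partner A at B3LYP-D3(BJ)/def2-SVP in the gas phase, 12.4 kcal/mol, is larger than that of partner B, 4.2 kcal/mol. Opposite that cost, the calculation has an electronic interaction energy of -29.0 kcal/mol between the two distorted partners at the transition state at B3LYP-D3(BJ)/def2-SVP in the gas phase.

How high is the climb from the complex? It comes out as a barrier that comes to 2.7 kcal/mol in enthalpy above the complex of the two partners at ωB97M-V/def2-TZVP//B3LYP-D3(BJ)/def2-SVP in the gas phase.

And where does the step end? The path closes with a -44.6 kcal/mol reaction energy in enthalpy between the minima at the two ends of the path at ωB97M-V/def2-TZVP//B3LYP-D3(BJ)/def2-SVP in the gas phase.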